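In `C#[C:4][C:9](C)(N)[CH2:7][C:2](=O)O>>C[C:9](N)=[CH2:7].C#[C:4][C:2](=O)O` the bonds to be made and broken are these: C2-C4 forms, C9-C4 breaks and C7-C2 breaks. C2 is the carbon of the acid group, and in the drawing it starts out on the methylene carbon C7. It ends up on C4, the alkyne carbon that starts out on C9. C9-C7 rises to a double bond. The amino and methyl groups stay on C9 throughout. One molecule becomes two, and the fragments at the end are `[CH2:7]=[C:9](C)N` and `C#[C:4][C:2](=O)O`. At the saddle point the reacting atoms C2, C4, C9 and C7 form a ring of four atoms.

That saddle point and the minima on both sides were optimised at B3LYP-D3(BJ)/def2-SVP, and every other level here is a single point on those geometries. Anyone who wants to quote a barrier for this step has two things to ask. How high is the climb at the level that found the geometry? And how far does that number differ from level to level?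

Energies are given in electronic energy at B3LYP-D3(BJ)/def2-SVP in the gas phase, unless something else is named, and a barrier is counted from the minimum at the reactant end of the path. The calculation gives a 66.9 kcal/mol barrier in electronic energy above the minimum at the reactant end of the path at B3LYP-D3(BJ)/def2-SVP in the gas phase for this step. The next single point gives a 67.3 kcal/mol barrier in electronic energy above the minimum at the reactant end of the path at B3LYP/def2-SVP//B3LYP-D3(BJ)/def2-SVP in the gas phase. A further single point puts the same saddle point at a 69.6 kcal/mol barrier in electronic energy above the minimum at the reactant end of the path at M06-2X/def2-TZVP//B3LYP-D3(BJ)/def2-SVP in the gas phase. The remaining one comes to a 68.5 kcal/mol barrier in electronic energy above the minimum at the reactant end of the path at ωB97M-V/def2-TZVP//B3LYP-D3(BJ)/def2-SVP in the gas phase.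

Now the reaction energies, for the split of the one molecule into the two fragments. The calculation arrives at a 17.4 kcal/mol reaction energy in electronic energy between the minima at the two ends of the path at B3LYP-D3(BJ)/def2-SVP in the gas phase. Beside it stands a 16.2 kcal/mol reaction energy in electronic energy between the minima at the two ends of the path at B3LYP/def2-SVP//B3LYP-D3(BJ)/def2-SVP in the gas phase. The single point after that brings a 20.1 kcal/mol reaction energy in electronic energy between the minima at the two ends of the path at M06-2X/def2-TZVP//B3LYP-D3(BJ)/def2-SVP in the gas phase. The remaining one brings a 20.8 kcal/mol reaction energy in electronic energy between the minima at the two ends of the path at ωB97M-V/def2-TZVP//B3LYP-D3(BJ)/def2-SVP in the gas phase.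

Back to the barrier, and to the second question, with each single point set against the level that found the geometry. In electronic energy in the gas phase, the change from B3LYP-D3(BJ)/def2-SVP to B3LYP/def2-SVP//B3LYP-D3(BJ)/def2-SVP moves the barrier, counted from the minimum at the reactant end of the path, by 0.4 kcal/mol, which counts as about the same. For the next single point, in electronic energy in the gas phase, the change from B3LYP-D3(BJ)/def2-SVP to M06-2X/def2-TZVP//B3LYP-D3(BJ)/def2-SVP raises the barrier, counted from the minimum at the reactant end of the path, by 2.7 kcal/mol. And for the remaining one, in electronic energy in the gas phase, the change from B3LYP-D3(BJ)/def2-SVP to ωB97M-V/def2-TZVP//B3LYP-D3(BJ)/def2-SVP raises the barrier, counted from the minimum at the reactant end of the path, by 1.6 kcal/mol.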